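Start with the groups around the reacting atoms, and keep the whole step in front of you: `O=[C:5]1[C@H:8]2[CH:9]=[C:10](c3ccccc3)[C@@H:3]([O:11]1)[C:6](Cl)=[CH:4]2>>O=[C:5]=[O:11].Cl[c:6]1[cH:3][c:10](-c2ccccc2)[cH:9][cH:8][cH:4]1`. You can see that C5 is a carbonyl carbon, bonded to C8 and to O11. O11 goes on to C3. C3 stands next to C10, which carries the phenyl group, and next to C6, which carries the chlorine. C8 stands next to C9 and C4, and each of those two carbons bears one hydrogen.

The step drawn here, read from left to right, is a retro-Diels-Alder loss of carbon dioxide from the bicyclic adduct of a 2-pyrone and an alkyne.

Two bonds break, C8-C5 and C3-O11. What would you predict from these structures alone? The forecaster reasoned that the new ring and the carbon dioxide would be stable enough to give a large driving force. The transition state should therefore be central. The forecaster argued that C3-O11 would be polar and could put negative charge on O11 and cationic character on C3. The forecaster expected no comparable help for C8-C5, so C3-O11 should change earlier. The forecaster pictured a single transition state with no intermediate, so the path should run in one stage. The forecaster reasoned that this loss of the bridge would need thermal activation.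

Now walk the path with me. Unless something else is named, an energy here is an electronic energy at B3LYP-D3(BJ)/def2-SVP in the gas phase, and a barrier is counted from the minimum at the reactant end of the path. For the bonds, bond orders are Wiberg bond orders in the IAO basis and charges are IAO charges. Keep your eye on C8-C5 and C3-O11: at 5% of the stretch of the path in which the bonds change the electronic energy at B3LYP-D3(BJ)/def2-SVP in the gas phase is 6.3 kcal/mol above the minimum at the reactant end of the path, with C8-C5 at 1.58 Å (bond order 0.87), C3-O11 at 1.61 Å (0.80).

Where does the transition state lie? The transition state lies at 36% of the stretch of the path in which the bonds change. The blind forecast that the transition state would be central does not hold: judged by how far the bond changes have come, the transition state is early.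

How high is the barrier? The calculation gives a barrier of 20.8 kcal/mol in electronic energy above the minimum at the reactant end of the path at ωB97M-V/def2-TZVP//B3LYP-D3(BJ)/def2-SVP in the gas phase. The path itself has a barrier of 16.6 kcal/mol in electronic energy above the minimum at the reactant end of the path at B3LYP-D3(BJ)/def2-SVP in the gas phase. The blind forecast of 28.0 kcal/mol for the barrier in electronic energy above the minimum at the reactant end of the path at B3LYP-D3(BJ)/def2-SVP in the gas phase came out 11.4 kcal/mol too high.

And do the two bonds change together or one after the other? C3-O11 reaches half of its change at 36% of the stretch of the path in which the bonds change, and C8-C5 reaches half of its change at 50% of that stretch. At the transition state, C3-O11 is further along than C8-C5. As to the sequence, the blind forecast that C3-O11 would change before C8-C5 along the path has the numbers leaning its way: they put C3-O11 ahead, though not by enough on every measure for a firm call. For the shape of the path, the forecast that the path would run in one stage holds: along the path the bonds change in one stage.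

Stay with C8-C5 and C3-O11 once more: at 73% of the stretch of the path in which the bonds change the electronic energy at B3LYP-D3(BJ)/def2-SVP in the gas phase is 3.1 kcal/mol below the minimum at the reactant end of the path, with C8-C5 at 2.11 Å (bond order 0.21), C3-O11 at 2.19 Å (0.09).

At 73% of that stretch the path is not yet at its end: the energy there lies 48.9 kcal/mol above the minimum at the product end of the path. The step comes with a reaction energy in electronic energy between the minima at the two ends of the path at B3LYP-D3(BJ)/def2-SVP in the gas phase that comes to -52.0 kcal/mol.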